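`C[C:7]#[N+:1][O-:5].O=[N+]([O-])/[CH:4]=[CH:8]/C1CC1>>C[C:7]1=[N:1][O:5][C@@H:8](C2CC2)[C@@H:4]1[N+](=O)[O-]`

`C[C:7]#[N+:1][O-:5].CC/[CH:8]=[CH:4]/[N+](=O)[O-]>>CC[C@@H:8]1[O:5][N:1]=[C:7](C)[C@H:4]1[N+](=O)[O-]`

The pair shown is made of two reactions of a single class: from left to right as drawn, a 1,3-dipolar cycloaddition of a nitrile oxide to an alkene each time.

One group separates the two reactions: the cyclopropyl member carries a cyclopropyl ring on C8 where the ethyl member carries an ethyl group. On the left-hand side of each reaction stand two molecules. One is the nitrile oxide, in which C7 bears a methyl group and is triple-bonded to N1; N1 carries a positive formal charge and is bonded to O5, which carries a negative one. The other is an alkene with a C4-C8 double bond, a nitro group on C4 and the varied group on C8. On the right-hand side stands one molecule, with a five-membered ring of C7, N1, O5, C8 and C4. That ring holds two bonds absent from the left-hand side, C7-C4 and O5-C8. C7-N1 drops to a double bond, C4-C8 drops to a single bond, and the formal charges on N1 and O5 are gone. On each side the varied group stands on C8, itself an atom whose bonds change: an alkene carbon on the left-hand side, the ring carbon between O5 and C4 on the right-hand side.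

Neither the level nor the medium changes: each number is a reaction energy at B3LYP-D3(BJ)/def2-SVP in the gas phase; reaction energies are ranked with their signs, the more negative being the lower, and not ranked at 1.0 kcal/mol or less apart; a reaction energy is, for both members, the difference between the separate, relaxed molecules of the two sides, left-hand side subtracted from right-hand side; reactants and products keep the structures optimised at B3LYP-D3(BJ)/def2-SVP, where their harmonic frequencies are computed as well; in the free energies the temperature is 298.15 K and each molecule is an ideal gas at 1 atm; both reactions join two molecules into one; the entropy lost with the free motion of two molecules enters only the free energy, with a plus sign. Taken in electronic energy, the reaction energy is -39.6 kcal/mol in the cyclopropyl member's case and -41.9 kcal/mol in the ethyl member's: a difference of 2.3 kcal/mol, and the ethyl member lies lower. For the reaction energy in free energy the calculation returns -23.5 kcal/mol for the cyclopropyl member and -25.5 kcal/mol for the ethyl member; the two differ by 2.0 kcal/mol, with the ethyl member the lower. The ethyl member's reaction energy less the cyclopropyl member's equals the energy of an exchange on paper, in which the ethyl member's reaction runs forwards and the cyclopropyl member's backwards. On going from electronic energy to free energy the reaction energy of the cyclopropyl member shifts by +16.1 kcal/mol, the one of the ethyl member by +16.4 kcal/mol; that takes the difference from -2.3 kcal/mol to -2.0 kcal/mol: a change of 0.3 kcal/mol. For this class the count runs over 865 pairs, which draw on 961 reactions: 0.5 kcal/mol is the median size of a difference's change, 17.2 kcal/mol that of a reaction energy's shift; in eight pairs out of ten the change is 1.0 kcal/mol or less; of 624 pairs with a lower member in electronic energy, that member is still the lower in free energy in 553, the other one in none, and the call is too close in 71; this pair is part of that count. If a further pair from the class is to be judged, the difference in electronic energy is kept as the estimate in free energy, with 1.0 kcal/mol either way covering eight cases out of ten; the lower member stays the lower in 553 of 624 pairs that can be ranked; single reaction energies are shifted at least twice as much, 17.2 kcal/mol against 0.5 kcal/mol in the median; the accuracy of the harmonic treatment is not what these counts test. This pair's own difference changes by 0.3 kcal/mol between the two settings, within the rule's 1.0 kcal/mol; the ranking is the same both times: the ethyl member lies lower in electronic energy and in free energy.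

How often such an estimate holds was counted on some computed cases of the class; for further cases it may hold less often.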